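In the labelled reactant `CC(=O)N(C)[C@H:9](C)[CH2:3][N+:7](C)(C)[O-:6]`, the methine carbon C9 carries four groups: a methyl group, the hydrogen H9, the methylene carbon C3 and the nitrogen of a tertiary amide. That amide nitrogen also bears a methyl group and an acetyl group. C3 links C9 to N7 and carries two hydrogens besides. N7 is the nitrogen of an amine oxide: it is bonded to two methyl groups, to C3 and to O6, and it is drawn with a formal positive charge. O6 is bonded to N7 alone and is drawn with a formal negative charge. C9 is a stereocentre as drawn. The reacting atoms make up one connected chain, running from O6 through N7, C3 and C9 to H9.

The reaction as drawn is `CC(=O)N(C)[C@H:9](C)[CH2:3][N+:7](C)(C)[O-:6]>>CC(=O)N(C)[C:9](C)=[CH2:3].C[N:7](C)[OH:6]`. One molecule on the left gives two on the right. H9 leaves C9 and ends on O6: H9-C9 breaks and H9-O6 forms. C3-N7 breaks as well, and this parts the amine-oxide nitrogen from the carbon chain. C9-C3 rises to a double bond. Of the four bonds that change, two break, one forms and one rises to a double bond. One product, `[CH2:3]=[C:9](C)N(C)C(C)=O`, is an enamide: C9 keeps its methyl group and the amide nitrogen, and C3 is now a terminal methylene carbon. The stereocentre at C9 is gone. The other product, `C[N:7](C)[OH:6]`, is dimethylhydroxylamine: N7 keeps its two methyl groups, O6 now carries the former H9, and neither atom bears a formal charge. The acetyl group stands outside the list of changing bonds, and so do the bonds of the amide nitrogen.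

No structure was relaxed in a solvent: each number there rests on single points at the gas-phase geometries and is set against the gas phase; energies are electronic, at B3LYP-D3(BJ)/def2-SVP, the barrier counted from the minimum at the reactant end of the path; 0.5 kcal/mol or less counts as about the same. The calculation gives this step a barrier of 17.1 kcal/mol in the gas phase. For acetonitrile, the conductor-like model raises the barrier by 4.1 kcal/mol; SMD raises it by 3.5 kcal/mol. For toluene, the conductor-like model raises the barrier by 2.2 kcal/mol; SMD raises it by 1.4 kcal/mol. Of the two solvents in the conductor-like model, acetonitrile gives the higher barrier, by 1.9 kcal/mol. Charges are IAO charges. The named atoms are the hydrogen H9, the methine carbon C9, the methylene carbon C3, the amine-oxide nitrogen N7 and its oxygen O6; at them H9-C9 and C3-N7 break, H9-O6 forms and C9-C3 rises to a double bond. At the transition state the named atoms bear 0.19 e less charge, signs aside, than at the reactant end of the path. Of every 100 steps computed alike whose named atoms bear over 0.10 e less charge, signs aside, at the transition state, acetonitrile in the conductor-like model lowers the barrier in 31, leaves it about the same in 36 and raises it in 33: this step is one of the 33 with the higher barrier; in SMD acetonitrile raises this step's barrier. With the geometries unchanged, a better level, ωB97M-V/def2-TZVP, gives this step a gas-phase barrier of 25.0 kcal/mol.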